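Notes for later. Reactant end of the path, every bond still as drawn on the left: `C/[N+:9]([O-:5])=[CH:8]/C#N.C[N:7]=[CH2:4]>>C[N:9]1[O:5][N:7](C)[CH2:4][C@@H:8]1C#N`.

The step drawn here, read from left to right, is a 1,3-dipolar cycloaddition of a nitrone to an imine. This way round is one of two ways in which these two partners could add; calculation alone does not settle which way such partners take in an experiment.

Left side, atom by atom. N9 carries a methyl group and a formal plus charge, and it is double-bonded to C8. O5 sits on N9 with a formal minus charge. C8 holds one hydrogen and the cyano group. In the other partner, N7 carries a methyl group and is double-bonded to C4, a methylene end.

Now read across to the right side. C8-C4 forms and O5-N7 forms, so two new bonds close a ring of five atoms: N9, O5, N7, C4, C8. C8-N9 drops to a single bond, and C4-N7 drops to a single bond. On the right, O5 links N9 to N7, N7 keeps its methyl group and is joined to C4, and C8, still holding the cyano group, is bonded to both C4 and N9. The formal charges on N9 and O5 are gone. The shape of the transition state is exo: the methyl group on N7 points away from N9, the dipole's middle atom.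

Conventions for these notes: here the level is B3LYP-D3(BJ)/def2-SVP in the gas phase, energies are told in electronic energy and a barrier is measured from the complex of the two partners, save where something else is named; the bond orders are of Wiberg's kind, in the IAO basis.

Look at the two pairs of atoms that end up bonded, C8 with C4 and O5 with N7. The point at 4% of the stretch of the path in which the bonds change has an electronic energy at B3LYP-D3(BJ)/def2-SVP in the gas phase of 10.1 kcal/mol above the complex of the two partners, with 2.60 Å for C8-C4 (bond order 0.06), 2.47 Å for O5-N7 (0.05).

How high is the top of the path? The calculation gives a barrier of 27.3 kcal/mol at B3LYP-D3(BJ)/def2-SVP in the gas phase, in electronic energy, above the complex of the two partners. Beside it stands a barrier of 29.0 kcal/mol at ωB97M-V/def2-TZVP//B3LYP-D3(BJ)/def2-SVP in the gas phase, in electronic energy, above the complex of the two partners.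

Where does the transition state lie? The transition state lies at 54% of the stretch of the path in which the bonds change.

What lengths and bond orders do C8-C4 and O5-N7 have at that place? The point at 54% of the stretch of the path in which the bonds change has an electronic energy at B3LYP-D3(BJ)/def2-SVP in the gas phase of 27.3 kcal/mol above the complex of the two partners, with 1.93 Å for C8-C4 (bond order 0.54), 2.08 Å for O5-N7 (0.38).

How is the position of this transition state to be classed? Early or late is judged here by the bond orders: on average the two forming bonds have come 49% of their way at the transition state (early under 40%, late over 60%), which makes it central; the place on the way, in per cent of the stretch, is a second measure. The path runs in one stage.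

Now C8-C4 and O5-N7 once more, at the other side of the top. The point at 99% of the stretch of the path in which the bonds change has an electronic energy at B3LYP-D3(BJ)/def2-SVP in the gas phase of 15.2 kcal/mol above the complex of the two partners, with 1.57 Å for C8-C4 (bond order 0.93), 1.58 Å for O5-N7 (0.83). Computed for the step as a whole is a 13.4 kcal/mol reaction energy at B3LYP-D3(BJ)/def2-SVP in the gas phase, in electronic energy, between the minima at the two ends of the path. This step's reaction energy is better taken from ωB97M-V/def2-TZVP, which on the same geometries gives +4.4 kcal/mol.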